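Student: How does this alpha-diazoimine become a triazole, and what does the path between the two look like?

Tutor: Let us start from the drawing and read it carefully: `COC(=O)[C:1](/[CH:7]=[N:8]/c1ccc(OC)cc1)=[N+:5]=[N-:6]>>COC(=O)[c:1]1[cH:7][n:8](-c2ccc(OC)cc2)[n:6][n:5]1`. In the reactant, C1 carries the methyl ester group, and besides that group it has two neighbours. One is N5, the inner nitrogen of the diazo unit, with N6 as the terminal nitrogen. N5 carries the formal positive charge and N6 the formal negative charge. The other neighbour is C7, which bears a single hydrogen and is doubly bonded to N8. N8 carries the para-methoxyphenyl group. So a chain runs from N8 through C7, C1 and N5 to N6, and the two ends of that chain are N8 and N6.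

The product as drawn has a five-membered ring of two carbons and three nitrogens. Walking round it, we meet C1, C7, N8, N6 and N5. The ester group stays on C1, the hydrogen on C7 and the para-methoxyphenyl group on N8. As drawn, from left to right, this step is a ring closure of an alpha-diazoimine to a 1,2,3-triazole.

One bond forms as drawn: N8-N6, the new bond that closes the ring. C7-C1 gains double-bond character, and N8-C7 drops to a single bond.

Now for the path, with two conventions to settle. What follows is electronic energy at B3LYP-D3(BJ)/def2-SVP in the gas phase wherever nothing else is named, with each barrier counted from the minimum at the reactant end of the path. The charges are IAO charges and the bond orders are of Wiberg's kind, in the IAO basis.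

Where on the path does the transition state lie? The transition state comes at 35% of the stretch of the path in which the bonds change, and judged by how far the bond changes have come, the transition state is early. The atoms to watch there are N8 and N6, the two ends of the chain. In the calculation, 35% into the stretch of the path in which the bonds change, the electronic energy at B3LYP-D3(BJ)/def2-SVP in the gas phase stands at 6.8 kcal/mol above the minimum at the reactant end of the path; N8-N6 is 2.25 Å long (bond order 0.31).

How high is the climb to that transition state? The climb comes out as a barrier of 6.8 kcal/mol in electronic energy above the minimum at the reactant end of the path at B3LYP-D3(BJ)/def2-SVP in the gas phase. Beside it stands a barrier of 9.5 kcal/mol in electronic energy above the minimum at the reactant end of the path at ωB97M-V/def2-TZVP//B3LYP-D3(BJ)/def2-SVP in the gas phase.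

Does any minimum lie between the two ends of the path? The path runs in two stages through a single transition state, with no minimum between them.

Where on the stretch has N8-N6 come halfway? N8-N6 is half changed at 65% of the stretch of the path in which the bonds change.

Return now to N8 and N6, the pair that closes the ring. 96% into the stretch of the path in which the bonds change, the electronic energy at B3LYP-D3(BJ)/def2-SVP in the gas phase stands at 7.6 kcal/mol below the minimum at the reactant end of the path; N8-N6 is 1.47 Å long (bond order 1.09). The point at 96% of that stretch is not the path's end: its energy stands 6.9 kcal/mol above the minimum at the product end of the path. The calculation finds a -14.5 kcal/mol reaction energy in electronic energy between the minima at the two ends of the path at B3LYP-D3(BJ)/def2-SVP in the gas phase.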